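Let us put on the board what the forecaster could see, and what not. It had the two drawn structures, the list of bonds that change, the method and the medium. It had no energy, no length and no bond order from the calculation.

The reactant is `N[C-:7]1[N:5](N)[CH2:2][N:9]=[NH+:1]1`, a ring of five atoms as drawn. C7 carries a formal negative charge and an amino group. N1 carries the formal positive charge and is drawn doubly bonded to N9. C2 is the methylene carbon, sitting between N9 and N5, and N5 bears its own amino group. The product is the open chain `N/[C:7](=[N:5]\N)[NH:1][N:9]=[CH2:2]`, drawn with no formal charges. One bond breaks, C2-N5, and no bond forms. In the drawing, C7-N5 rises to a double bond, C2-N9 rises to a double bond and N1-N9 drops to a single bond.

Now the reasoning from the structures alone. The forecaster reasoned that the opposite formal charges in one small ring leave the reactant primed to open. It reasoned that the electrons would reorganize through the ring while the breaking bond lengthens, and that the loss of charge separation would make the product much more stable. The forecaster concluded that the barrier should therefore come out below that of a neutral ring fragmentation. The forecaster argued that a step releasing so much energy should have a transition state close to the reactant in character. It still expected a clear stretch of the breaking bond at that point, with the new double bonds only partly developed.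

We turn to the calculation, geometry before energy. The reacting atoms form a ring of five atoms at the transition state, and the path runs in one stage. The mode that carries the molecule across the saddle point has a single imaginary frequency of 342i cm-1. The optimised structures have C2-N5 at 1.50 Å at the reactant end of the path, and then C2-N5 at 1.75 Å at the transition state. For this length, the forecast of 1.95 Å for C2-N5 is 0.20 Å longer than the calculated value.

How far has the electronic reorganisation come at that geometry? A word on terms: by bond order is meant the Wiberg bond order in the IAO basis, by charge the IAO charge, at B3LYP-D3(BJ)/def2-SVP. Around the ring we find C2-N5 with a bond order of 0.63 at the transition state, along with C7-N5 with a bond order of 1.29. The other two bonds on our list are N1-C7 with a bond order of 1.33 and C2-N9 with a bond order of 1.33. For the charges we set each atom beside itself: the analysis puts -0.13 e on N5 at the reactant end of the path and -0.22 e on N5 at the transition state. The methylene carbon carries -0.02 e on C2 at the reactant end of the path and -0.05 e on C2 at the transition state. C2-N5 has covered 33% of the way to its product bond order. On the place of the saddle point along the path, the blind forecast that the transition state would be early holds: this is an early transition state.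

Now the energies, and the convention comes with them: what follows is electronic energy at ωB97M-V/def2-TZVP on geometries from B3LYP-D3(BJ)/def2-SVP in the gas phase wherever nothing else is named, with each barrier counted from the minimum at the reactant end of the path. The ring opening ends at a reaction energy of -26.2 kcal/mol in electronic energy between the minima at the two ends of the path at ωB97M-V/def2-TZVP//B3LYP-D3(BJ)/def2-SVP in the gas phase. How high is the climb out of the reactant minimum? We have three functionals on the same geometries to ask. One of them returns a barrier in electronic energy above the minimum at the reactant end of the path at B3LYP-D3(BJ)/def2-SVP in the gas phase that comes to 6.9 kcal/mol. A second one returns a barrier in electronic energy above the minimum at the reactant end of the path at M06-2X/def2-TZVP//B3LYP-D3(BJ)/def2-SVP in the gas phase that comes to 8.0 kcal/mol. The third, the one that was asked for, yields a barrier in electronic energy above the minimum at the reactant end of the path at ωB97M-V/def2-TZVP//B3LYP-D3(BJ)/def2-SVP in the gas phase that comes to 7.5 kcal/mol. Against that number, the blind forecast of 14.0 kcal/mol for the barrier in electronic energy above the minimum at the reactant end of the path at ωB97M-V/def2-TZVP//B3LYP-D3(BJ)/def2-SVP in the gas phase lies 6.5 kcal/mol over the calculated value.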